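Start with what the drawing of `C=[CH:6][C@@H:8](N)[C:3](=[O:9])[NH2:2]` shows. C8 is the crowded crossroads of this small molecule: it carries a free amino group, the vinyl group through C6, and the primary amide through C3. C3 is the carbonyl carbon, double-bonded to O9 and single-bonded to the amide nitrogen N2. C6 is the inner carbon of the vinyl group, so it is part of a carbon-carbon double bond that stays untouched in the drawn products.

The products are `N[CH:8]=[C:3]=[O:9]` and `C=[CH:6][NH2:2]`. Reading one side against the other gives the list of changes. N2-C6 forms, so the amide nitrogen ends up on the vinyl carbon. C8-C6 breaks, which frees the vinyl group from the central carbon. C3-N2 breaks, which takes the nitrogen away from the carbonyl carbon. C8-C3 rises to a double bond, and the fragment that keeps the amino group becomes a ketene. The atoms N2, C6, C8 and C3 make up a ring of four at the transition state, with O9 standing outside it.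

In plain terms, the amide nitrogen and the vinyl group have to swap partners across a four-membered ring, and the molecule falls into two parts. Three questions are open. How high is the barrier for such a swap? Where on the path does the transition state lie? And how do the three bonds stand once the top has been passed?

Two conventions are needed from here on. On energies, what follows is electronic energy at B3LYP-D3(BJ)/def2-SVP in the gas phase wherever nothing else is named, with each barrier counted from the minimum at the reactant end of the path. On bonds, by bond order is meant the Wiberg bond order in the IAO basis.

The height comes up at once. The computed path shows a barrier in electronic energy above the minimum at the reactant end of the path at B3LYP-D3(BJ)/def2-SVP in the gas phase that comes to 94.9 kcal/mol. A single-point energy on the same geometries yields a barrier in electronic energy above the minimum at the reactant end of the path at ωB97M-V/def2-TZVP//B3LYP-D3(BJ)/def2-SVP in the gas phase that comes to 97.5 kcal/mol.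

As for the place of the top, the transition state lies at 27% of the stretch of the path in which the bonds change. On the form of the profile, the path has a single stage.

Now walk on beyond the top and look at the ring of four atoms in the middle of the stretch. The things to read there are the contact between the nitrogen and the vinyl carbon, the distance from the vinyl carbon to C8, and the link that the nitrogen still has to the carbonyl carbon: at 50% of the stretch of the path in which the bonds change the electronic energy at B3LYP-D3(BJ)/def2-SVP in the gas phase is 62.3 kcal/mol above the minimum at the reactant end of the path, with N2-C6 at 1.46 Å (bond order 0.98), C8-C6 at 2.54 Å (0.04), C3-N2 at 1.67 Å (0.60).

What remains is the product end. The point of interest is the separation of the two fragments, the ketene and the vinyl amine, and the energy at which they stand there: at 99% of that stretch the energy is 43.4 kcal/mol, with N2-C6 at 1.40 Å (bond order 1.12), C8-C6 at 3.31 Å (0.00), C3-N2 at 2.24 Å (0.19).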